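`[BH3-:4][NH3+:1].CC(C)C[C:6](C(F)(F)F)=[O:5]`

In the two ketones compared, the carbonyl carbon C6 bears a trifluoromethyl group and a second group: isobutyl in `CC(C)CC(=O)C(F)(F)F`, 3-methoxyphenyl in `COc1cccc(C(=O)C(F)(F)F)c1`. Both meet the same partner, `[BH3-][NH3+]`, and the reaction of the isobutyl member is drawn as `[BH3-:4][NH3+:1].CC(C)C[C:6](C(F)(F)F)=[O:5]>>[BH2:4][NH2:1].CC(C)C[C@@H:6](C(F)(F)F)[OH:5]`. H4 passes from B4 to C6 and H1 passes from N1 to O5: B4-H4 and H1-N1 break, H4-C6 and H1-O5 form. The one change in structure therefore sits directly on C6, an atom that gains a bond.

The forecaster reasoned that the aryl ring would conjugate with the carbonyl group in the reactant. The forecaster argued that this conjugation would be largely given up as C6 pyramidalised at the transition state. The isobutyl group would have no such conjugation to lose. The forecaster judged that the meta methoxy group would do little to change this picture. The forecaster concluded that the isobutyl member should have the lower barrier. The forecaster guessed a size for the gap as well.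

Energies are given in electronic energy at ωB97M-V/def2-TZVP//B3LYP-D3(BJ)/def2-SVP in the gas phase, unless something else is named, and a barrier is counted from the separated molecules. The blind forecast that the isobutyl member would have the lower barrier holds: the barrier in electronic energy above the separated molecules at ωB97M-V/def2-TZVP//B3LYP-D3(BJ)/def2-SVP in the gas phase for the 3-methoxyphenyl member, 2.9 kcal/mol, is higher than that for the isobutyl member, 1.3 kcal/mol. On the size of the difference, the blind forecast of 2.0 kcal/mol for the gap by which the isobutyl member would lie below the other, both barriers taken in electronic energy above the separated molecules at ωB97M-V/def2-TZVP//B3LYP-D3(BJ)/def2-SVP in the gas phase, came out 0.4 kcal/mol too large, which counts as a hit. Between the two members, the barrier in electronic energy above the separated molecules at ωB97M-V/def2-TZVP//B3LYP-D3(BJ)/def2-SVP in the gas phase of the isobutyl member lies 1.6 kcal/mol below that of the 3-methoxyphenyl member.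

The two transition states can now be read bond by bond. The bond orders are of Wiberg's kind, in the IAO basis, at B3LYP-D3(BJ)/def2-SVP. The transition state is early in both members. The group that differs stands on C6. The next bond to ask about is H4-C6. At the transition state of the isobutyl member, H1-N1 is less advanced than H4-C6, and at the transition state of the 3-methoxyphenyl member, H4-C6 is further along than H1-N1. The bond that H4 gives up is B4-H4. B4-H4 is further along than H1-N1 at the transition state of the isobutyl member, and B4-H4 is further along than H1-N1 at the transition state of the 3-methoxyphenyl member. The transfer of H1 involves the remaining pair, H1-N1 and H1-O5. H1-O5 and H1-N1 are about equally far along at the transition state of the isobutyl member, and at the transition state of the 3-methoxyphenyl member, H1-O5 and H1-N1 are about equally far along. The two bonds of oxygen and boron can also be set against each other. At the transition state of the isobutyl member, B4-H4 is further along than H1-O5, and B4-H4 is further along than H1-O5 at the transition state of the 3-methoxyphenyl member.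

Placed side by side, the two members are about the same in the H1-O5 distance, the H4-C6 distance, the H1-N1 distance, the B4-H4 distance, the share of its change in bond order that H1-O5 has made, the share of its change in bond order that H4-C6 has made, the share of its change in bond order that H1-N1 has made and the share of its change in bond order that B4-H4 has made, all at the transition state. At the end of the step, the reaction energy in electronic energy between the separate, relaxed molecules of the two sides at ωB97M-V/def2-TZVP//B3LYP-D3(BJ)/def2-SVP in the gas phase for the 3-methoxyphenyl member, -26.6 kcal/mol, is higher than that for the isobutyl member, -27.9 kcal/mol. For comparison, the barrier in electronic energy above the separated molecules at B3LYP-D3(BJ)/def2-SVP in the gas phase for the isobutyl member, -5.4 kcal/mol, is lower than that for the 3-methoxyphenyl member, -3.0 kcal/mol.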